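`Fc1ccc([C:6]#[N+:2][O-:9])cc1.C[C:7]#[CH:4]>>C[c:7]1[o:9][n:2][c:6](-c2ccc(F)cc2)[cH:4]1`

`Clc1ccccc1[C:6]#[N+:2][O-:9].C[C:7]#[CH:4]>>C[c:7]1[o:9][n:2][c:6](-c2ccccc2Cl)[cH:4]1`

One class holds both reactions shown: taken from left to right as drawn, either one is a 1,3-dipolar cycloaddition of a nitrile oxide to an alkyne.

The 4-fluorophenyl member and the 2-chlorophenyl member share the same alkyne and the same nitrile oxide unit. On the left-hand side of each stand two molecules: the nitrile oxide, with C6 triple-bonded to N2 and N2 bonded to O9, and the alkyne, with C7, which bears a methyl group, triple-bonded to C4, which bears hydrogen. On the right-hand side of each stands one molecule, a five-membered ring running from C7 through O9, N2, C6 and C4 back to C7. This ring has two bonds that the left-hand side lacks: C6-C4 and O9-C7. The triple bonds C6-N2 and C4-C7 of the left-hand side are gone, with ring bonds joining these atoms on the right-hand side, and so are the formal charges on N2 and O9. The changed group is the aryl group, which stands directly on C6 on both sides, an atom whose bonds change. In the 4-fluorophenyl member, fluorine sits on the ring carbon opposite the one bonded to C6. In the 2-chlorophenyl member, chlorine sits on the ring carbon next to the one bonded to C6, three bonds from C6.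

Structures are not part of the comparison: reactants and products are those optimised at B3LYP-D3(BJ)/def2-SVP for both levels; a reaction energy is, for both members, the difference between the separate, relaxed molecules of the two sides, left-hand side subtracted from right-hand side; what is compared throughout is the electronic reaction energy in the gas phase; reaction energies are ranked with their signs, the more negative being the lower, and not ranked at 1.0 kcal/mol or less apart.

The reaction energies at M06-2X/def2-TZVP are -80.8 kcal/mol (the 4-fluorophenyl member) and -79.6 kcal/mol (the 2-chlorophenyl member); the two differ by 1.2 kcal/mol, with the 4-fluorophenyl member the lower.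

At ωB97M-V/def2-TZVP the reaction energy of the 4-fluorophenyl member is -85.7 kcal/mol and that of the 2-chlorophenyl member -84.5 kcal/mol: a difference of 1.2 kcal/mol, and the 4-fluorophenyl member lies lower.

The difference, the 2-chlorophenyl member's reaction energy less the 4-fluorophenyl member's, is what a formal exchange would cost or give: the 2-chlorophenyl member's reaction forwards together with the 4-fluorophenyl member's backwards.

As the level changes, the 4-fluorophenyl member's reaction energy shifts by -4.9 kcal/mol, the 2-chlorophenyl member's by -4.9 kcal/mol: the difference stays at +1.2 kcal/mol, the same to the tenth.

Within the class (245 counted pairs from 172 reactions), a pair's difference changes by a median of 0.2 kcal/mol, against 4.9 kcal/mol for a reaction energy alone, both as sizes; in eight pairs out of ten the change is 0.6 kcal/mol or less; a lower member can be named at M06-2X/def2-TZVP in 154 pairs: at ωB97M-V/def2-TZVP the same member is lower in 141, the other in none, and the call is too close in 13; the pairs counted for the class include this pair.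

If a further pair from the class is to be judged, the difference at M06-2X/def2-TZVP serves as the estimate at ωB97M-V/def2-TZVP, to within 0.6 kcal/mol eight times out of ten; in 141 of the 154 ranked pairs the lower member stays the same; a difference changes by 0.2 kcal/mol in the median, a reaction energy on its own shifts by 4.9 kcal/mol: at least twice as much; agreement between the two settings is counted; the accuracy of either level is a separate matter.

The rule holds exactly here: the difference is the same to the tenth at both settings; and the 4-fluorophenyl member keeps the lower reaction energy from M06-2X/def2-TZVP to ωB97M-V/def2-TZVP.

How often such an estimate holds was counted on some computed cases of the class; for further cases it may hold less often.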